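Which bonds have to be made and broken, by their atom labels, in `C[N:2]([C:8](N)=[O:1])[C@H:4](C)O>>C/[N:2]=[C:8](\N)[O:1][C@H:4](C)O`?

A class here gathers steps in which the same bonds change; in this step a carbon-oxygen bond forms, a carbon-nitrogen bond breaks, a carbon-nitrogen single bond becomes a double bond and a carbon-oxygen double bond becomes a single bond; its fellow members are steps that start from one molecule, from two public data sets, recomputed here. The sorting looks at the changing bonds and at which of them share an atom, at nothing beyond in the molecule; the members hold up to 10 non-hydrogen atoms.

What do the labels say of those bonds? C4-O1 has to form and C4-N2 has to break. Between them stand two further changes: N2-C8 rises to a double bond and C8-O1 drops to a single bond.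

What is the reactant? It is an open-chain urea of eight non-hydrogen atoms. C8 is the carbonyl carbon, doubly bonded to O1 and singly bonded to an amino group and to N2. N2 bears a methyl group and C4, and it carries no hydrogen.

What sits at C4? This carbon is a stereocentre. Beside N2 it bears a hydrogen, a methyl group and a hydroxyl group.

Which atoms form the reacting core? The reacting atoms are C4, N2, C8 and O1, and at the saddle point they form a ring of four atoms.

What is new in the product? It is an open-chain isourea in which O1 links C8 to C4. C4 now bears two oxygens, and N2 bears its methyl group and the double bond to C8.

Gas phase, electronic energies, barriers from the minimum at the reactant end of the path; the geometries come from B3LYP-D3(BJ)/def2-SVP. This step's barrier is 62.1 kcal/mol at B3LYP/def2-SVP and 62.9 kcal/mol at B3LYP-D3(BJ)/def2-SVP: it moves by +0.8 kcal/mol. Of its class 122 steps are computed alike: for them that move has a median of +0.3 kcal/mol, and eight of ten lie between -0.5 kcal/mol and +1.0 kcal/mol: this step lies inside that span. A small median move, +0.3 kcal/mol: the allowance is what to mind; what carries over to a next step computed alike is the barrier at B3LYP/def2-SVP plus the class's median, with an allowance of 0.8 kcal/mol, as an estimate of the barrier at B3LYP-D3(BJ)/def2-SVP: in the class itself that held for eight of ten or more of the steps. With nothing added this step's barriers at B3LYP/def2-SVP and at B3LYP-D3(BJ)/def2-SVP lie 0.8 kcal/mol apart; the sum with the median, 62.4 kcal/mol, is 0.5 kcal/mol off, within the allowance. This step is one of the 122 steps counted.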